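Start with the bonds that have to be made and broken in `COC[CH2:6][C:9](=O)[N:2]=[N+:1]=[N-:8]`. C6-C9 breaks, N2-N1 breaks, and C6-N2 forms. Put in plain terms, the methylene carbon C6 leaves the carbonyl carbon C9 and attaches to N2, the azide nitrogen that was bonded to C9. C9 keeps its oxygen, and C9-N2 rises to a double bond, which gives the isocyanate `COCCN=C=O`. N1 and N8 leave as `N#N`. The methoxy group carries none of the bonds that change. Written out with its labels, the step is `COC[CH2:6][C:9](=O)[N:2]=[N+:1]=[N-:8]>>COC[CH2:6][N:2]=[C:9]=O.[N:1]#[N:8]`.

The saddle point of this step and the minima on both sides were optimised at B3LYP-D3(BJ)/def2-SVP, and every other level here is a single point on those geometries. A chemist reading a paper meets one barrier at one level, which leaves some plain questions. How high is the barrier to moving C6 across to N2? How far does that figure differ from one level to the next? And how much energy does the step release?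

The level is B3LYP-D3(BJ)/def2-SVP in the gas phase and the energies are given in electronic energy, unless something else is named; a barrier is counted from the reactant at its lowest located minimum.

Now the same structures at the other levels, one name after another, with one basis set after the other. Take the first single point: set against B3LYP-D3(BJ)/def2-SVP, M06-2X/6-31G(d)//B3LYP-D3(BJ)/def2-SVP lowers the barrier, counted from the reactant at its lowest located minimum, by 3.7 kcal/mol, both in electronic energy in the gas phase. With the second basis set on that name, set against B3LYP-D3(BJ)/def2-SVP, M06-2X/def2-TZVP//B3LYP-D3(BJ)/def2-SVP lowers the barrier, counted from the reactant at its lowest located minimum, by 4.4 kcal/mol, both in electronic energy in the gas phase. Then comes the third single point, where set against B3LYP-D3(BJ)/def2-SVP, PBE0-D3(BJ)/def2-SVP//B3LYP-D3(BJ)/def2-SVP raises the barrier, counted from the reactant at its lowest located minimum, by 5.5 kcal/mol, both in electronic energy in the gas phase. For the fourth, set against B3LYP-D3(BJ)/def2-SVP, PBE0-D3(BJ)/def2-TZVP//B3LYP-D3(BJ)/def2-SVP moves the barrier, counted from the reactant at its lowest located minimum, by 0.0 kcal/mol, which counts as about the same, both in electronic energy in the gas phase.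

Those are differences, and a paper quotes the barrier itself, so here are the heights in the same order. Taken level by level, on the geometries optimised at B3LYP-D3(BJ)/def2-SVP, the saddle point's and those of the minima on both sides, the barrier in electronic energy above the reactant at its lowest located minimum in the gas phase comes to 36.7 kcal/mol at B3LYP-D3(BJ)/def2-SVP, 33.0 kcal/mol at M06-2X/6-31G(d), 32.4 kcal/mol at M06-2X/def2-TZVP, 42.2 kcal/mol at PBE0-D3(BJ)/def2-SVP and 36.7 kcal/mol at PBE0-D3(BJ)/def2-TZVP.

The other end of the step is the pair `COCCN=C=O` and `N#N` as separate molecules. The calculation arrives at a -44.6 kcal/mol reaction energy in electronic energy between the separate, relaxed molecules of the two sides at B3LYP-D3(BJ)/def2-SVP in the gas phase. Next comes a -50.3 kcal/mol reaction energy in electronic energy between the separate, relaxed molecules of the two sides at M06-2X/6-31G(d)//B3LYP-D3(BJ)/def2-SVP in the gas phase. Then stands a -53.1 kcal/mol reaction energy in electronic energy between the separate, relaxed molecules of the two sides at M06-2X/def2-TZVP//B3LYP-D3(BJ)/def2-SVP in the gas phase. The third single point brings a -40.2 kcal/mol reaction energy in electronic energy between the separate, relaxed molecules of the two sides at PBE0-D3(BJ)/def2-SVP//B3LYP-D3(BJ)/def2-SVP in the gas phase. The fourth brings a -43.7 kcal/mol reaction energy in electronic energy between the separate, relaxed molecules of the two sides at PBE0-D3(BJ)/def2-TZVP//B3LYP-D3(BJ)/def2-SVP in the gas phase.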